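In the ring opening `CC(=O)O[C@:5]1(C)[CH2:2][CH:8]=[N:9]1>>CC(=O)O/[C:5](C)=[N:9]/[CH:8]=[CH2:2]`, the bond that has to break is C2-C5, and no bond is drawn between atoms that were not already joined. In the drawn product, C2-C8 rises to a double bond, N9-C5 rises to a double bond and C8-N9 drops to a single bond. The reactant is a four-membered ring of three carbon atoms and one nitrogen atom, and the product is an open chain. Within the ring, C2 is a methylene carbon, while C8 carries one hydrogen and is doubly bonded to N9. The ring carbon C5 bears a methyl group and an acetoxy group.

The discussion concerns this reaction and one partner, `C[C@@:5]1(c2ccncc2)[CH2:2][CH:8]=[N:9]1>>C/[C:5](c1ccncc1)=[N:9]\[CH:8]=[CH2:2]`. There the acetoxy group on C5 has been replaced by a 4-pyridyl group, and the methyl group stays. In the acetoxy member an oxygen atom is attached to C5; in the 4-pyridyl member it is a carbon atom. The varied group therefore stands directly on a reacting atom: C5 is one end of the bond that breaks, and it is also one end of N9-C5.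

What does this exchange do to the barrier? Energies are given in electronic energy at ωB97M-V/def2-TZVP//B3LYP-D3(BJ)/def2-SVP in the gas phase and a barrier is counted from the reactant at its lowest located minimum, unless something else is named. For this pair, going from the acetoxy member to the 4-pyridyl member raises the barrier in electronic energy above the reactant at its lowest located minimum at ωB97M-V/def2-TZVP//B3LYP-D3(BJ)/def2-SVP in the gas phase by 3.4 kcal/mol, from 33.3 kcal/mol to 36.7 kcal/mol.

The two transition states come next, and the bond to ask about is C2-C5, the one that breaks at the carbon bearing the varied group. The bond orders are of Wiberg's kind, in the IAO basis, at B3LYP-D3(BJ)/def2-SVP. How far has this bond travelled at each saddle point? For this bond, the share of its change in bond order that C2-C5 has made at the transition state of the acetoxy member, 50%, and that at the transition state of the 4-pyridyl member, 49%, are about the same. And where do the two saddle points stand on the path? In the calculation, the transition state is central in both members.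

Then the end of the step. The two paths arrive at `[CH2:2]=[CH:8]/[N:9]=[C:5](\C)OC(C)=O` and `[CH2:2]=[CH:8]/[N:9]=[C:5](\C)c1ccncc1`, each an open chain that keeps its varied group on C5. How do the two reaction energies stand beside each other? Here, the reaction energy in electronic energy between the reactant and the product, each at its lowest located minimum at ωB97M-V/def2-TZVP//B3LYP-D3(BJ)/def2-SVP in the gas phase for the acetoxy member, -4.7 kcal/mol, and that for the 4-pyridyl member, -4.7 kcal/mol, are about the same.

The reader may set one further comparison beside the first, taken from the energies of the method that optimised the structures: the barrier in electronic energy above the reactant at its lowest located minimum at B3LYP-D3(BJ)/def2-SVP in the gas phase for the acetoxy member, 28.8 kcal/mol, is lower than that for the 4-pyridyl member, 31.6 kcal/mol.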